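`Fc1ccc([CH2:8]/[CH:6]=[CH:3]\[CH:7]=[CH:2]/[CH:4]=[CH2:1])cc1>>Fc1ccc(/[CH:8]=[CH:6]/[CH:3]=[CH:7]\[CH:2]=[CH:4]/[CH3:1])cc1`

`COC[CH2:8]/[CH:6]=[CH:3]\[CH:7]=[CH:2]/[CH:4]=[CH2:1]>>COC/[CH:8]=[CH:6]/[CH:3]=[CH:7]\[CH:2]=[CH:4]/[CH3:1]`

The two reactions drawn here belong to one class: read from left to right, each is a [1,7]-sigmatropic hydrogen shift.

What stays the same in both reactions is a chain of seven carbons, running from C8 through C6, C3, C7, C2 and C4 to C1. In each reactant, C6-C3, C7-C2 and C4-C1 are drawn as double bonds, C1 is a bare methylene end, and C8 is a saturated carbon that carries H8, a second hydrogen and one group. In both the 4-fluorophenyl member and the methoxymethyl member, the H8-C8 bond breaks and the H8-C1 bond forms, so H8 ends up at the opposite end of the chain. Along the chain, C8-C6, C3-C7 and C2-C4 each rise to a double bond, while C6-C3, C7-C2 and C4-C1 each drop to a single bond. The one group that changes sits directly on C8, an atom that loses a bond. In the 4-fluorophenyl member, C8 carries a benzene ring with fluorine on the ring carbon opposite the point of attachment. In the methoxymethyl member, C8 carries a methylene joined to an oxygen that bears a methyl group. Each product is again a chain with three double bonds, with a methyl group at C1 and, at C8, a double-bond carbon bearing one hydrogen and the group.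

No lower barrier is named where the two lie within 1.0 kcal/mol; the geometries come from the gas phase for both media; both members' barriers are counted from the reactant at its lowest located minimum; electronic energy and the level B3LYP-D3(BJ)/def2-SVP apply to every barrier here.

In the gas phase the calculation gives 18.2 kcal/mol for the 4-fluorophenyl member and 19.9 kcal/mol for the methoxymethyl member: the 4-fluorophenyl member has the lower barrier, by 1.7 kcal/mol.

For the 4-fluorophenyl member the barrier in a conductor-like polarizable continuum model of toluene is 18.6 kcal/mol, for the methoxymethyl member it is 20.4 kcal/mol; the gap is 1.8 kcal/mol, and the lower barrier is the 4-fluorophenyl member's.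

The change from the gas phase to the conductor-like model of toluene moves the 4-fluorophenyl member's barrier by +0.4 kcal/mol and the methoxymethyl member's by +0.5 kcal/mol; the methoxymethyl member's barrier less the 4-fluorophenyl member's makes a gap of +1.7 kcal/mol before the change and of +1.8 kcal/mol after, a move of 0.1 kcal/mol.

With 164 pairs of 66 reactions of this class counted, barriers move by 0.3 kcal/mol in the median, gaps by 0.1 kcal/mol, each taken without its sign; in eight of ten pairs the gap moves by 0.3 kcal/mol at most; where the gap is called in the gas phase, in 102 pairs, the order holds in the conductor-like model of toluene in 98, turns in none and is too close to call in 4; this pair is one of those counted.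

Turning to a further pair of the class, the gap in the gas phase carries over to the conductor-like model of toluene as it is, within 0.3 kcal/mol in eight cases of ten; a barrier by itself moves by 0.3 kcal/mol in the median, at least twice as far as a gap (0.1 kcal/mol); how true the continuum model is lies outside these numbers.

Worked on this pair: a move of 0.1 kcal/mol, within the allowance of 0.3 kcal/mol; the pair's order holds: the 4-fluorophenyl member has the lower barrier in the gas phase and in the conductor-like model of toluene.

How often such an estimate holds was counted on some computed cases of the class; for further cases it may hold less often.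

B3LYP-D3(BJ)/def2-SVP puts the gas-phase barriers too low: on the same geometries ωB97M-V/def2-TZVP gives 25.2 kcal/mol for the 4-fluorophenyl member and 26.4 kcal/mol for the methoxymethyl member.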